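At the reactant end of the path stands `CC(=O)OC[C@:6]1([N:8](C)C)[N:7]=[N:2]1`, a three-membered ring of C6, N7 and N2. N7 and N2 are joined to each other by a double bond, and each of them is joined to C6 by a single bond; neither nitrogen carries any other substituent. C6 has four neighbours: N7, N2, N8 and a methylene carbon. N8 bears two methyl groups. The methylene carbon links C6 to the oxygen of an ester group. The step as drawn is `CC(=O)OC[C@:6]1([N:8](C)C)[N:7]=[N:2]1>>CC(=O)OC[C:6][N:8](C)C.[N:7]#[N:2]`. As drawn, from left to right, this step is a loss of dinitrogen from a diazirine to a carbene.

Reading the two sides against each other gives the bond changes. C6-N7 and C6-N2 break, so two bonds are lost and the ring opens. N7 and N2 leave as `[N:7]#[N:2]`, with N7-N2 drawn double on the left and triple on the right. What remains is `CC(=O)OC[C:6][N:8](C)C`, in which C6 has two neighbours, N8 and the methylene carbon. The ester group and the two methyl groups are drawn alike on both sides of the arrow. The drawing names the bonds involved; it leaves open how high the path climbs, where on the path its highest point lies, and how far the bond changes have come at that point.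

In what follows, barriers are counted from the minimum at the reactant end of the path; unless something else is named they are given in electronic energy, in the gas phase, at B3LYP-D3(BJ)/def2-SVP, and bond orders are Wiberg bond orders in the IAO basis. The bonds to look at are C6-N7 and C6-N2, the links between the ring carbon and the two nitrogen atoms. At 4% of the stretch of the path in which the bonds change the electronic energy at B3LYP-D3(BJ)/def2-SVP in the gas phase is 5.7 kcal/mol above the minimum at the reactant end of the path, with C6-N7 at 1.65 Å (bond order 0.78), C6-N2 at 1.51 Å (0.91). Where does the transition state lie? The transition state comes at 25% of the stretch of the path in which the bonds change. How high does it stand above the ring? The climb comes out as a barrier of 13.3 kcal/mol in electronic energy above the minimum at the reactant end of the path at B3LYP-D3(BJ)/def2-SVP in the gas phase, set against a barrier of 16.1 kcal/mol in electronic energy above the minimum at the reactant end of the path at ωB97M-V/def2-TZVP//B3LYP-D3(BJ)/def2-SVP in the gas phase. How far have the bond changes come at that point? Judged by how far the bond changes have come at the transition state, 32% on average (under 40% early, over 60% late), the transition state is early; the per cent of the stretch says where it lies on the way, which is another measure. Along the path the bonds change in one stage.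

On the far side of the transition state the atoms to look at are again C6, N7 and N2. At 77% of the stretch of the path in which the bonds change the electronic energy at B3LYP-D3(BJ)/def2-SVP in the gas phase is 8.6 kcal/mol below the minimum at the reactant end of the path, with C6-N7 at 2.55 Å (bond order 0.09), C6-N2 at 2.28 Å (0.13). The point at 77% of that stretch is not the path's end: its energy stands 12.2 kcal/mol above the minimum at the product end of the path. For the step as a whole, the calculation gives a reaction energy of -20.8 kcal/mol in electronic energy between the minima at the two ends of the path at B3LYP-D3(BJ)/def2-SVP in the gas phase.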